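In `[H]/[N:1]=[C:2](\N)[CH:4](C)[C:6]#N>>C/[CH:4]=[C:2](/N)[NH:1][C:6]#N`, the bond to be made is N1-C6 and the bond to be broken is C4-C6. By its class are meant the steps of two public data sets, computed anew, that share its pattern of bonds formed, broken and changed in order between the same elements.

The reactant is an amidine. C2 carries a double bond to N1, a single bond to an unlabelled amino group and a single bond to C4, and N1 bears one hydrogen. C4 is a saturated carbon with four substituents: C2, one hydrogen, a methyl group and C6, the carbon of a cyano group. C6 is joined to its own nitrogen by a triple bond, and this triple bond stands unchanged on both sides of the reaction. The step has one reactant and one product; they are isomers, and neither carries a formal charge as drawn.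

The group that moves is the cyano group, which passes from C4 to N1, the two atoms flanking C2. One bond forms and one breaks, while two further bonds change their order. At the saddle point the reacting atoms N1, C2, C4 and C6 form a ring of four atoms. No hydrogen changes its atom, and the amino group and the methyl group stay where they are drawn.

In the product, C4-C2 has risen to a double bond and C2-N1 has dropped to a single bond. N1 now bears the cyano group, its hydrogen and C2, and C4 bears its methyl group and its hydrogen beside the new double bond.

Electronic energies in the gas phase, barriers from the minimum at the reactant end of the path; both levels on geometries from B3LYP-D3(BJ)/def2-SVP. This step's barrier is 65.1 kcal/mol at M06-2X/def2-TZVP and 65.0 kcal/mol at ωB97M-V/def2-TZVP: it moves by -0.1 kcal/mol. Among the 282 steps of its class computed alike the median move is -0.1 kcal/mol; between -0.8 kcal/mol and +1.0 kcal/mol lie eight of ten: this step lies inside that span. A small median move, -0.1 kcal/mol: what counts on a next step of this class computed alike is the allowance, 1.1 kcal/mol around the barrier at M06-2X/def2-TZVP with the median added: it held in eight of ten or more of these steps. On this step itself 65.1 kcal/mol with the median added gives 65.0 kcal/mol, 0.0 kcal/mol from the 65.0 kcal/mol at ωB97M-V/def2-TZVP: within that allowance; with nothing added the two barriers lie 0.1 kcal/mol apart; this step is itself among the 282 steps counted.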